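In `C[CH:3]=[N+:2]=[N-:7]`, C3 bears a methyl group and one hydrogen and is doubly bonded to N2, the central nitrogen, which carries a formal positive charge; N2 is doubly bonded in turn to the terminal N7, which carries a formal negative charge. In `CS[CH:1]=[CH2:9]`, C1 bears a methylthio group, attached through sulfur, and one hydrogen, and it is doubly bonded to C9, an unsubstituted methylene end. The step as drawn is `C[CH:3]=[N+:2]=[N-:7].CS[CH:1]=[CH2:9]>>CS[C@@H:1]1[N:7]=[N:2][C@H:3](C)[CH2:9]1`. The step drawn here, read from left to right, is a 1,3-dipolar cycloaddition of a diazo compound to an alkene.

C3 and N7 are the two ends of the diazo unit, and C9 and C1 are the two ends of the alkene. C3-C9 forms as a new carbon-carbon bond, joining the methyl-bearing carbon of the diazo compound to the methylene end of the alkene. N7-C1 forms as a new carbon-nitrogen bond, joining the terminal nitrogen to the sulfur-bearing carbon. C3-N2 drops to a single bond, and C9-C1 drops to a single bond. N2-N7 is drawn as a double bond on both sides of the arrow. The methyl group on C3 and the methylthio group on C1 stay attached to those carbons, and their own bonds are unchanged as drawn. In the product `CS[C@H:1]1[CH2:9][C@@H:3](C)[N:2]=[N:7]1`, a ring closes through C1, N7, N2, C3 and C9, and the formal charges on N2 and N7 are gone. C1 now bears the methylthio group, one hydrogen, N7 and C9, while C3 bears the methyl group, one hydrogen, N2 and C9. C1 and C3 are drawn as stereocentres.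

In this class two molecules meet at the saddle point; level, geometries and harmonic frequencies: B3LYP-D3(BJ)/def2-SVP; ideal gases, 298.15 K, 1 atm each; barriers count from the separated molecules. From electronic to Gibbs free energy a barrier adds three changes: zero-point energy, thermal enthalpy, and entropy times minus the temperature. This reaction's barrier: 8.9 kcal/mol in electronic energy, 23.6 kcal/mol in free energy; the correction is +14.7 kcal/mol. By itself the entropy term is +13.8 kcal/mol: two molecules that moved freely are one unit at the saddle point, and that motion is now vibration. Over 641 counted reactions of the class: a median of +14.4 kcal/mol, +13.4 kcal/mol to +15.5 kcal/mol for four in five; here it lies inside that range. For a further reaction of the class: its electronic barrier plus 14.4 kcal/mol, margin 1.1 kcal/mol: enough in at least four of five counted reactions. Here: 8.9 kcal/mol plus 14.4 kcal/mol makes 23.3 kcal/mol, against 23.6 kcal/mol computed: 0.3 kcal/mol apart, inside the margin.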